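Take the drawing and read off what sits on the reacting atoms: `C[CH:9]=[CH2:8].C[CH2:5][NH:4]N>>C/[CH:5]=[N:4]/N.C[CH2:9][CH3:8]`. The class of this step gathers steps that start from two molecules, drawn from a public data set and recomputed at one level, in each of which, as here, two carbon-hydrogen bonds form, a carbon-hydrogen bond breaks, a hydrogen-nitrogen bond breaks, a carbon-nitrogen single bond becomes a double bond and a carbon-carbon double bond becomes a single bond. In the steps of one class the same bonds change and the same ones share an atom; the members have at most 10 non-hydrogen atoms.

Which molecules meet here? On one side stands propene. Its double bond joins C9 to C8: C9 bears a methyl group and one hydrogen, and C8 is the methylene end with two hydrogens. On the other side stands ethylhydrazine. C5 is the methylene carbon of its ethyl group: it bears a methyl group, the hydrogen H5 and one further hydrogen, and it is bonded to N4. N4 bears H4 and an amino group.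

Which bonds to hydrogen change? H5 belongs to C5 and is taken up by C9: H5-C5 breaks, and C9-H5 forms. H4 belongs to N4 and is taken up by C8: H4-N4 breaks, and C8-H4 forms. And the bonds between the heavier atoms? C5-N4 rises to a double bond, and C9-C8 drops to a single bond. At the saddle point the reacting atoms C9, H5, C5, N4, H4 and C8 form a ring of six atoms.

What comes out? Propane, with H5 new on C9 and H4 new on C8, and the hydrazone of acetaldehyde, with a new C5-N4 double bond, C5 bearing the methyl group and one hydrogen, N4 the amino group.

Measured from the separated molecules, the two barriers share one level, B3LYP-D3(BJ)/def2-SVP, which also gave geometries and harmonic frequencies; each gas counts as ideal, 1 atm, 298.15 K; in this class two molecules meet at the saddle point. To reach a free energy of activation the electronic barrier is corrected for zero-point energy, for thermal enthalpy and, through minus the temperature times its change, for entropy. This step's barrier: 31.9 kcal/mol in electronic energy, 40.2 kcal/mol in free energy; the correction is +8.3 kcal/mol. Taken alone the entropy term amounts to +12.6 kcal/mol; joining two freely moving molecules into one unit at the saddle point trades translation and rotation for vibration. Four in five of 51 counted steps of the class show a correction from +7.5 kcal/mol to +9.2 kcal/mol, median +8.4 kcal/mol; this step's correction lies inside that range. With 8.4 kcal/mol added, the electronic barrier met the barrier in free energy within 0.9 kcal/mol in at least four of five counted steps; the same serves for a further step of the class. Checked on this step itself: 40.3 kcal/mol from the rule, 40.2 kcal/mol from the calculation, a distance of 0.1 kcal/mol, inside the margin.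

How often such an estimate holds was counted on some computed cases of the class; for further cases it may hold less often.

B3LYP-D3(BJ)/def2-SVP puts this step's electronic barrier too low: on the same geometries ωB97M-V/def2-TZVP gives 42.3 kcal/mol.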